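Two substituents stand next to the reacting atoms in `COC(=O)C[N+:5](=[CH2:3])[O-:1].COC[C:7]#[CH:4]>>COC[C:7]1=[CH:4][O:1][N:5](CC(=O)OC)[CH2:3]1`: a side chain ending in a methyl ester on N5, and a methoxymethyl group on C7. In the nitrone `[CH2:3]=[N+:5]([O-:1])CC(=O)OC`, N5 bears the formal positive charge and has three neighbours. One is O1, which bears the formal negative charge. One is C3, an unsubstituted methylene end joined to N5 by a double bond. The third is the methylene carbon of the side chain, and this carbon separates the ester group from N5, so the ester group holds no reacting atom. The three atoms O1, N5 and C3 form the unit that reacts.

The other partner, `[CH:4]#[C:7]COC`, is a terminal alkyne. Beyond the triple bond, C4 carries one hydrogen and C7 carries the methoxymethyl group, whose ether oxygen stands two bonds from C7.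

The three-atom unit has two ends, O1 and C3, and the alkyne offers two carbons, C4 and C7, so two pairings can be drawn. The product `COC[C:7]1=[CH:4][O:1][N:5](CC(=O)OC)[CH2:3]1` shows which pairing this step takes: C3 is bonded to C7, the carbon with the substituent, and O1 is bonded to C4, the carbon with the hydrogen. Going round the product, the ring runs C7, C4, O1, N5, C3 and back to C7, five atoms in all. C7 and C4 remain joined by a double bond inside that ring, and C3 is now a ring methylene between N5 and C7. The side chain with the ester group stays on N5, and the formal charges of N5 and O1 are gone. At the transition state the reacting atoms O1, N5, C3, C7 and C4 form a ring.

Energies are electronic, at B3LYP-D3(BJ)/def2-SVP; the barrier is counted from the complex of the two partners; each number in a solvent rests on single points at the gas-phase geometries and is set against the gas phase; 0.5 kcal/mol or less counts as about the same.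

For this ring closure the calculation finds a barrier of 14.3 kcal/mol in the gas phase.

In the conductor-like model acetonitrile raises the barrier by 0.4 kcal/mol and toluene raises it by 0.2 kcal/mol: both count as about the same as in the gas phase.

In SMD acetonitrile leaves the barrier unchanged to the tenth of a kcal/mol and toluene lowers it by 0.1 kcal/mol: both count as about the same as in the gas phase.

For each solvent the two continuum models, the conductor-like one and SMD, give barriers within 0.5 kcal/mol of each other.

The charges are IAO charges.

The labelled atoms are O1, N5 and C3 of the nitrone and C4 and C7 of the alkyne: C3-C7 and O1-C4 are the new bonds, C3-N5 drops to a single bond, C7-C4 goes from triple to double as drawn, and N5-O1 is drawn single on both sides.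

At the transition state the labelled atoms bear 0.24 e less charge, signs aside, than at the reactant end of the path.

Take 100 steps computed alike whose labelled atoms bear over 0.10 e less charge, signs aside, at the transition state: acetonitrile in the conductor-like model lowers the barrier in 31 of them, leaves it about the same in 35 and raises it in 34; this step is among the 35 with about the same barrier; in SMD acetonitrile leaves this step's barrier about the same.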